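A: The forecaster could see the two drawn structures, `N[C:5](O)([OH:6])[C:9](O)(O)[NH:2]O` and `N[C@@](O)(NO)C(O)(O)O`, the list of bonds that change, and the method to be used. It saw no energy, no length and no geometry of the saddle point.

B: What do the drawings alone say?

A: C5 and C9 are neighbours. C5 bears an amino group and two hydroxyl groups, one of them O6. C9 bears two hydroxyl groups and the hydroxylamino nitrogen N2. In the product O6 sits on C9 and N2 sits on C5. C5-N2 forms and C9-O6 forms, C5-O6 breaks and C9-N2 breaks. The four reacting atoms make a ring of four.

B: How did the reasoning toward a barrier go?

A: The forecaster reasoned that an exchange through such a ring should be costly, because two sigma bonds would have to loosen at once with poor overlap at the bridging atoms. It thought that the lone pairs of the hydroxyl and amino groups would steady the positive charge expected on the carbons. The forecaster concluded that the barrier should come down through this help, but that it should not become an easy one.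

B: And the place of the transition state?

A: The forecaster argued that both carbons would remain surrounded by heteroatoms, so that the two ends should lie close in energy. It reasoned that the saddle point of so balanced an exchange should be central. The forecaster assumed that nitrogen should need somewhat more room than oxygen, so it expected the partial bond C5-N2 to be a little longer than the partial bond C5-O6.

B: Then to the optimised saddle point. Where does the nitrogen stand relative to C5?

A: The structure has C5-N2 measuring 2.24 Å at the transition state. The forecast of 2.10 Å for C5-N2 came out 0.14 Å too short, which counts as a hit.

B: And the oxygen that leaves the same carbon?

A: It starts with C5-O6 measuring 1.39 Å at the reactant end of the path, and the saddle point shows C5-O6 measuring 1.91 Å at the transition state. On that distance, the forecast of 2.05 Å for C5-O6 came out 0.14 Å too long, which counts as a hit.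

B: The other two edges of the ring?

A: There one finds C9-O6 measuring 2.07 Å and C9-N2 measuring 2.34 Å.

B: Lengths of different kinds of bond are awkward to set side by side. How far has each bond come?

A: A word on definitions: the bond orders are of Wiberg's kind, in the IAO basis and the charges are IAO charges, at B3LYP-D3(BJ)/def2-SVP. By that count C9-N2 has made 89% of its change in bond order at the transition state, and C5-O6 has made 64% of its change in bond order. For the new bonds, C5-N2 has made 29% of its change in bond order, and C9-O6 has made 21% of its change in bond order.

B: What does the whole ring amount to?

A: On average the four forming and breaking bonds stand at 51% of their change in bond order. As to the position, the blind forecast that the transition state would be central holds: this is a central transition state.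

B: What of the charges on the two migrating atoms?

A: N2 goes from a charge of -0.25 e on N2 at the reactant end of the path to a charge of -0.52 e on N2 at the transition state. O6 goes from a charge of -0.55 e on O6 at the reactant end of the path to a charge of -0.72 e on O6 at the transition state.

B: Now the energies. What is the convention?

A: This one: unless something else is named, an energy here is an electronic energy at M06-2X/def2-TZVP on geometries from B3LYP-D3(BJ)/def2-SVP in the gas phase, and a barrier is counted from the minimum at the reactant end of the path. Between the ends the calculation finds a -1.3 kcal/mol reaction energy in electronic energy between the minima at the two ends of the path at M06-2X/def2-TZVP//B3LYP-D3(BJ)/def2-SVP in the gas phase.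

B: How high is the climb?

A: The saddle point stands for a barrier in electronic energy above the minimum at the reactant end of the path at M06-2X/def2-TZVP//B3LYP-D3(BJ)/def2-SVP in the gas phase that comes to 95.1 kcal/mol. The blind forecast of 48.0 kcal/mol for the barrier in electronic energy above the minimum at the reactant end of the path at M06-2X/def2-TZVP//B3LYP-D3(BJ)/def2-SVP in the gas phase came out 47.1 kcal/mol too low.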